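`O=c1o[cH:9][cH:5][cH:7][c:3]1Cl.[CH:8]#[CH:4]>>O=C1O[C@@H:9]2[CH:5]=[CH:7][C@@:3]1(Cl)[CH:8]=[CH:4]2`

`O=c1o[cH:9][cH:5][cH:7][c:3]1Cl.O=[N+]([O-])c1ccc([C:8]#[CH:4])cc1>>O=C1O[C@@H:9]2[CH:5]=[CH:7][C@@:3]1(Cl)[C:8](c1ccc([N+](=O)[O-])cc1)=[CH:4]2`

One class holds both reactions shown: taken from left to right as drawn, either one is a Diels-Alder reaction of a 2-pyrone with an alkyne.

One position changes between the two structures: C8 carries a hydrogen atom in the hydrogen member and a 4-nitrophenyl group in the 4-nitrophenyl member. The left-hand side of each reaction holds two molecules. One of them, common to both members, is a chlorinated pyrone, a six-membered ring that contains one oxygen atom and a carbonyl group. Its chlorine stands on C3, the ring carbon next to the carbonyl carbon. The other molecule is an alkyne with its triple bond between C8 and C4. The right-hand side holds a single bicyclic lactone, in which C3 and C9 are the bridgehead atoms. Two bonds form, C3-C8 and C9-C4, and no link between two atoms is gone. C8-C4 is a double bond on the right-hand side. Within the former pyrone ring, C3-C7 and C5-C9 drop to single bonds, and C7-C5 rises to a double bond. The changed group sits directly on C8, an atom whose bonds change. On the left-hand side C8 is an alkyne carbon; on the right-hand side it is an alkene carbon bonded to C3.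

Either member's reaction energy is a difference between the separate, relaxed molecules of the two sides: right-hand side less left-hand side; gas phase and electronic energy are common to the four reaction energies; reactants and products keep the structures optimised at B3LYP-D3(BJ)/def2-SVP, at whichever level their energy is computed; reaction energies are ranked with their signs, the more negative being the lower, and not ranked at 1.0 kcal/mol or less apart.

The reaction energies at M06-2X/def2-TZVP are -34.7 kcal/mol (the hydrogen member) and -30.8 kcal/mol (the 4-nitrophenyl member); the hydrogen member's reaction energy is the lower of the two, by 3.9 kcal/mol.

At ωB97M-V/def2-TZVP the reaction energy of the hydrogen member is -39.1 kcal/mol and that of the 4-nitrophenyl member -36.6 kcal/mol: a difference of 2.5 kcal/mol, and the hydrogen member lies lower.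

Subtracting the hydrogen member's reaction energy from the 4-nitrophenyl member's gives the energy of a formal exchange: the 4-nitrophenyl member's reaction forwards, the hydrogen member's backwards.

The hydrogen member's reaction energy shifts by -4.4 kcal/mol between M06-2X/def2-TZVP and ωB97M-V/def2-TZVP; the 4-nitrophenyl member's shifts by -5.8 kcal/mol; with its sign, the difference is +3.9 kcal/mol before and +2.5 kcal/mol after the change, 1.4 kcal/mol apart.

The count for this class covers 533 pairs built from 315 reactions: one reaction energy shifts by 4.8 kcal/mol and a pair's difference by 0.5 kcal/mol (median sizes); in eight pairs out of ten the difference changes by 0.8 kcal/mol at most; for the 421 pairs that can be ranked at M06-2X/def2-TZVP, the ranking at ωB97M-V/def2-TZVP is the same in 389, reversed in none and too close to call in 32; that count includes this pair.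

For one more pair from the class, take the difference at ωB97M-V/def2-TZVP to be its value at M06-2X/def2-TZVP: within 0.8 kcal/mol of that value eight times out of ten; in 389 of the 421 ranked pairs the lower member stays the same; the 0.5 kcal/mol of a difference compares with 4.8 kcal/mol for a reaction energy on its own: at least double; the counts compare one setting with the other and give no verdict on either level.

This pair's own difference changes by 1.4 kcal/mol between the two settings, outside the rule's 0.8 kcal/mol; and the hydrogen member keeps the lower reaction energy from M06-2X/def2-TZVP to ωB97M-V/def2-TZVP.

How often such an estimate holds was counted on some computed cases of the class; for further cases it may hold less often.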